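The forecaster could see the structures, the bonds that change, the level and the medium, and it could see no number of the calculation. Its estimates would have to rest on the drawing alone.

The step runs `C[Si](C)(C)[C@:5]1(C)[C:6](C)=[CH:4][C:8]1=O>>C[Si](C)(C)/[C:5](C)=[C:6](/C)[CH:4]=[C:8]=O`. The step drawn here, read from left to right, is an electrocyclic ring opening of a cyclobutenone to a vinylketene. The reactant is a four-membered carbocycle with one double bond and one ketone inside the ring. C8 is the carbonyl carbon. Next to it stands C5, which bears a methyl group and the trimethylsilyl group and carries no hydrogen. C6 carries the second methyl group, C4 carries the one ring hydrogen, and C4 and C6 are joined by the ring double bond. Reading across the arrow, C8-C5 breaks, C8-C4 rises to a double bond, C6-C5 rises to a double bond, and C4-C6 drops to a single bond. C8 ends as the central carbon of the ketene, bound to oxygen on one side and to C4 on the other. The methyl and trimethylsilyl groups stay on C5.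

The forecaster pictured the four ring carbons reorganising their pi system in a conrotatory motion as the C8-C5 bond stretched. The forecaster reasoned that opening so small a ring would pay back energy along the way, and that this should keep the barrier beneath that of an ordinary carbon-carbon bond cleavage. The trimethylsilyl group on C5 was thought to help further. It should stabilise the partial radical or carbanionic character developing at that carbon, and its low-lying antibonding orbital should interact favourably with the opening pi system. The methyl groups on C5 and C6 were thought to be mild donors. The forecaster concluded that the barrier should lie somewhat beneath that of the parent unsubstituted ring. It reasoned that the ketene product would enjoy no strong stabilisation, and that the transition state should therefore sit near the middle of the path. The forecaster guessed a distance for the stretched C8-C5 bond at the transition state as well.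

The calculation can now be taken up, question by question, beginning with the height of the climb. The level is ωB97M-V/def2-TZVP//B3LYP-D3(BJ)/def2-SVP in the gas phase and the energies are given in electronic energy, unless something else is named; a barrier is counted from the minimum at the reactant end of the path. Keeping the structures of the saddle point and of the minima on both sides as B3LYP-D3(BJ)/def2-SVP gave them, the barrier in electronic energy above the minimum at the reactant end of the path in the gas phase is 22.3 kcal/mol at B3LYP-D3(BJ)/def2-SVP, 22.9 kcal/mol at B3LYP/6-31G(d), 20.4 kcal/mol at B3LYP-D3(BJ)/def2-TZVP, 26.2 kcal/mol at ωB97X-D/def2-TZVP and 25.0 kcal/mol at ωB97M-V/def2-TZVP. The blind forecast of 25.0 kcal/mol for the barrier in electronic energy above the minimum at the reactant end of the path at ωB97M-V/def2-TZVP//B3LYP-D3(BJ)/def2-SVP in the gas phase was exactly right, which counts as a hit.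

The surrounding medium comes next, still for the climb alone. Going from the gas phase to a conductor-like polarizable continuum model of acetonitrile at B3LYP-D3(BJ)/def2-SVP, in electronic energy, raises the barrier, counted from the reactant at its lowest located minimum, by 2.0 kcal/mol. Alongside it, going from the gas phase to the SMD (solvation model based on density) continuum model of acetonitrile at B3LYP-D3(BJ)/def2-SVP, in electronic energy, raises the barrier, counted from the reactant at its lowest located minimum, by 1.8 kcal/mol.

Geometry is the next question, and the bond to watch is the one that opens the ring. The optimised structures take this bond from C8-C5 at 1.57 Å at the reactant end of the path to C8-C5 at 2.17 Å at the transition state. The forecast of 2.12 Å for C8-C5 was 0.05 Å too short, which counts as a hit.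

How far each of the four bonds has travelled needs a measure of its own. By bond order is meant the Wiberg bond order in the IAO basis, by charge the IAO charge, at B3LYP-D3(BJ)/def2-SVP. The saddle point carries a bond order of 0.39 for C8-C5 at the transition state, a bond order of 1.36 for C8-C4 and a bond order of 1.33 for C6-C5. The remaining bond carries a bond order of 1.36 for C4-C6. C8-C5 has made 60% of its change in bond order. Turning to where the saddle point lies on the path, the blind forecast that the transition state would be central holds: this is a central transition state.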